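We begin at the frontier orbitals of the two molecules on the board, and first we name them: partner A is `FC(F)(F)O[c:1]1nc[cH:3][n:6][n:7]1`, which bears C1, C3, N6 and N7, and partner B is `[CH:4]#[C:9]c1cccc([N+](=O)[O-])c1`, which bears C4 and C9. Partner A has the HOMO of partner A at -7.1 eV at B3LYP-D3(BJ)/def2-SVP and the LUMO of partner A at -2.7 eV at B3LYP-D3(BJ)/def2-SVP. Partner B, for its part, has the HOMO of partner B at -7.2 eV at B3LYP-D3(BJ)/def2-SVP and the LUMO of partner B at -2.7 eV at B3LYP-D3(BJ)/def2-SVP. Now we pair filled orbital with empty orbital across the two molecules, in both directions: the gap from the HOMO of partner A to the LUMO of partner B at B3LYP-D3(BJ)/def2-SVP, 4.4 eV, and the gap from the HOMO of partner B to the LUMO of partner A at B3LYP-D3(BJ)/def2-SVP, 4.5 eV, are about the same. Which partner hands electrons to which? We leave that question open on the board and come back to it once the two molecules have met.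

Let us write the whole step down: `FC(F)(F)O[c:1]1nc[cH:3][n:6][n:7]1.O=[N+]([O-])c1cccc([C:9]#[CH:4])c1>>O=[N+]([O-])c1cccc(-[c:9]2[cH:3]cn[c:1](OC(F)(F)F)[cH:4]2)c1.[N:6]#[N:7]`. As drawn, from left to right, this step is a Diels-Alder reaction of a triazine or pyridazine with an alkyne in which dinitrogen leaves in the same kinetic step. From the saddle point the path followed at this level leads down to the aromatic ring and dinitrogen and passes the bicyclic adduct's geometry without stopping at a minimum.

Now we read the drawing atom by atom. Partner A is a six-membered ring holding three nitrogens and three carbons. The trifluoromethoxy group stands on C1, C3 carries a hydrogen, and N6 and N7 are neighbours in the ring, bonded to C3 and C1 respectively. Partner B is a terminal alkyne: C4 carries a hydrogen, and C9 carries the nitro-substituted benzene ring. Two bonds form, C1-C4 and C3-C9, and these join the alkyne to opposite corners of the ring. Two bonds break, C1-N7 and N6-C3, and N6 and N7 leave as dinitrogen.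

How long are these four bonds at the transition state? The optimised structure has 2.05 Å for C1-C4 and 2.24 Å for C3-C9 and 1.39 Å for C1-N7 and 1.38 Å for N6-C3 at the transition state. Partner A, for comparison, has a C1-N7 distance of 1.33 Å at the reactant end of the path and an N6-C3 distance of 1.33 Å.

For the next question we need a measure: by bond order is meant the Wiberg bond order in the IAO basis, by charge the IAO charge, at B3LYP-D3(BJ)/def2-SVP. How far has each bond come? Of the new bonds, C1-C4 has covered 30% of the way to its product bond order at the transition state, and C3-C9 has covered 22% of the way to its product bond order. Of the bonds that break, C1-N7 has covered 16% of the way to its product bond order, and N6-C3 has covered 14% of the way to its product bond order. At the transition state, C1-N7 and N6-C3 are about equally far along. The four forming and breaking bonds have made 21% of their change in bond order on average at the transition state, and the transition state is early.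

What does the path look like as a whole? The path runs in two stages through a single transition state, with no minimum between them. Which changes come in which order along it? Along the path C1-C4 changes before C1-N7, and along the path C3-C9 changes before N6-C3.

Back to the electrons we left open at the start: partner B has given up 0.06 e of charge at the transition state, and partner A has taken up 0.06 e of charge at the transition state.

Now the climb itself. Unless something else is named, barriers are counted from the separated molecules and given in electronic energy, in the gas phase, at PBE0-D3(BJ)/def2-SVP//B3LYP-D3(BJ)/def2-SVP. For this step the calculation gives a 17.7 kcal/mol barrier above the separated molecules, in electronic energy at PBE0-D3(BJ)/def2-SVP//B3LYP-D3(BJ)/def2-SVP in the gas phase. What does each partner pay to take its shape at the top? The electronic distortion energy of partner B at B3LYP-D3(BJ)/def2-SVP in the gas phase, 12.8 kcal/mol, is smaller than that of partner A, 25.1 kcal/mol. Against that cost stands an electronic interaction energy of -17.1 kcal/mol between the two distorted partners at the transition state at B3LYP-D3(BJ)/def2-SVP in the gas phase.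

Where does the step end, with the dinitrogen gone and the new ring closed? The final entry on the board is a -101.7 kcal/mol reaction energy between the separate, relaxed molecules of the two sides, in electronic energy at PBE0-D3(BJ)/def2-SVP//B3LYP-D3(BJ)/def2-SVP in the gas phase.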